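The bonds to be made and broken are read from the atom labels of the reaction `CC(C)[N+:9](O)([O-:1])[CH3:7]>>CC(C)[N:9](O)[O:1][CH3:7]`. A class here gathers steps in which the same bonds change; in this step a carbon-oxygen bond forms and a carbon-nitrogen bond breaks; its fellow members are steps that start from one molecule, from a public data set, recomputed here. The class takes in which changing bonds share an atom and leaves out all else in a structure; in size the members go up to 10 non-hydrogen atoms. The reactant is one neutral molecule built on a nitrogen, N9, that bears four groups and a formal positive charge. These groups are an isopropyl group, bound through its central carbon, a hydroxyl group, the methyl carbon C7 and the oxygen O1. O1 is bonded to N9 alone and carries the formal negative charge that balances the one on N9. C7 bears three hydrogens, and N9 is its one bond partner among the heavy atoms. O1 and C7 both sit on N9, so the two atoms are separated by N9 alone. The methyl group passes from nitrogen to oxygen in this step: C7-O1 forms and C7-N9 breaks. At the saddle point the reacting atoms C7, O1 and N9 form a ring of three atoms. New in the product is the methoxy group on N9, in which O1 bears C7; O1 is a neutral oxygen with two bonds, and N9 a neutral nitrogen with three neighbours. Both barriers are electronic energies in the gas phase, counted from the minimum at the reactant end of the path, on geometries from B3LYP-D3(BJ)/def2-SVP. 68.7 kcal/mol at M06-2X/def2-TZVP, 66.7 kcal/mol at ωB97M-V/def2-TZVP: this step's barrier moves by -2.0 kcal/mol between the two. For that change the class's median is -2.1 kcal/mol over 145 steps computed alike; eight of ten lie between -3.2 kcal/mol and +0.1 kcal/mol; this step lies inside that span. A median move of -2.1 kcal/mol is less than the scatter around it: the allowance counts for more than the median; what carries over to a next step computed alike is the barrier at M06-2X/def2-TZVP plus the class's median, with an allowance of 2.2 kcal/mol, as an estimate of the barrier at ωB97M-V/def2-TZVP: in the class itself that held for eight of ten or more of the steps. Left as it stands, this step's 68.7 kcal/mol at M06-2X/def2-TZVP lies 2.0 kcal/mol from its barrier at ωB97M-V/def2-TZVP; once the median is added the distance is 0.1 kcal/mol (the sum: 66.6 kcal/mol): within the allowance. This step is one of the 145 steps counted.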